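In `Clc1ccc([C:4]#[N+:7][S-:5])cc1` a chlorophenyl ring sits on C4, N7 stands between C4 and S5, and the drawing puts a plus charge on N7 and a minus charge on S5. Nothing stands on S5 beyond N7, and N7 has no group of its own. In `CO[C:6]#[C:9]C` a triple bond joins C6 and C9, C6 bears a methoxy group, and C9 bears a methyl group. Each molecule offers two reacting ends: C4 and S5 on the one, C6 and C9 on the other.

How can these ends meet? They can pair in two ways, and either way two bonds form and a five-membered ring of sulfur, nitrogen and three carbons closes. On the path named methoxy-bearing carbon at carbon, C4-C6 and S5-C9 form, and the product is `CO[c:6]1[c:4](-c2ccc(Cl)cc2)[n:7][s:5][c:9]1C`. Here the methoxy-bearing carbon stands next to the aryl-bearing carbon, and the methyl-bearing carbon is bonded to sulfur. On the path named methoxy-bearing carbon at sulfur, C4-C9 and S5-C6 form, and the product is `CO[c:6]1[s:5][n:7][c:4](-c2ccc(Cl)cc2)[c:9]1C`. Here the methoxy-bearing carbon is bonded to sulfur, and the methyl-bearing carbon stands next to the aryl-bearing carbon. On both paths the triple bonds C4-N7 and C6-C9 stay in place as bonds of the ring.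

Which pairing should have the lower barrier? The forecaster reasoned that S5 would be the nucleophilic end of the one molecule and C4 the electrophilic end. The forecaster reasoned that the lone pair of the oxygen would make C9 nucleophilic and leave C6 electrophilic. The forecaster argued that the matched pairing would set C9 onto C4 and C6 onto S5. The reverse pairing would force mismatched polarities together and should lift the barrier. The forecaster expected that the methoxy-bearing carbon at sulfur path would have the lower barrier.

Energies are given in electronic energy at ωB97M-V/def2-TZVP//B3LYP-D3(BJ)/def2-SVP in the gas phase, unless something else is named, and a barrier is counted from the separated molecules. As for the two barriers, the blind forecast that the methoxy-bearing carbon at sulfur path would have the lower barrier does not hold: the barrier in electronic energy above the separated molecules at ωB97M-V/def2-TZVP//B3LYP-D3(BJ)/def2-SVP in the gas phase on the methoxy-bearing carbon at carbon path, 13.4 kcal/mol, and that on the methoxy-bearing carbon at sulfur path, 13.5 kcal/mol, are about the same.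

Now the two saddle points, taken one path at a time, with their bond lengths and then their bond orders. The bond orders are of Wiberg's kind, in the IAO basis, at B3LYP-D3(BJ)/def2-SVP. The optimised structure on the one path has 2.30 Å for C4-C6 and 2.79 Å for S5-C9 at the transition state of the methoxy-bearing carbon at carbon path. In bond order, C4-C6 stands at 19% of its change in bond order, and S5-C9 stands at 18% of its change in bond order. C4-C6 and S5-C9 are about equally far along at the transition state of the methoxy-bearing carbon at carbon path.

The other saddle point pairs the ends the opposite way round. Its structure has 2.42 Å for C4-C9 and 2.59 Å for S5-C6 at the transition state of the methoxy-bearing carbon at sulfur path. In bond order, C4-C9 stands at 16% of its change in bond order, and S5-C6 stands at 21% of its change in bond order. Where do the two saddle points stand along their paths? The transition state is early in both paths.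

How wide is the gap between the two barriers? The barrier in electronic energy above the separated molecules at ωB97M-V/def2-TZVP//B3LYP-D3(BJ)/def2-SVP in the gas phase of the methoxy-bearing carbon at sulfur path and that of the methoxy-bearing carbon at carbon path lie 0.1 kcal/mol apart, which counts as about the same. The methoxy-bearing carbon at carbon path and the methoxy-bearing carbon at sulfur path lie too close to name a winner.

The products come next: two rings with the methoxy and methyl groups exchanged. The reaction energy in electronic energy between the separate, relaxed molecules of the two sides at ωB97M-V/def2-TZVP//B3LYP-D3(BJ)/def2-SVP in the gas phase on the methoxy-bearing carbon at carbon path, -91.7 kcal/mol, and that on the methoxy-bearing carbon at sulfur path, -91.8 kcal/mol, are about the same.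

A second pair of barriers comes from the calculation as well: the barrier in electronic energy above the separated molecules at B3LYP-D3(BJ)/def2-SVP in the gas phase on the methoxy-bearing carbon at carbon path, 9.3 kcal/mol, is lower than that on the methoxy-bearing carbon at sulfur path, 10.9 kcal/mol.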